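I begin with what the forecaster could see. It saw the structures, the bonds that change, the level and the medium, and nothing of the calculation's numbers. That is where I start too. The step as drawn: `C/[C:2](=[NH+:4]/[CH-:5]C)[C:7](C)(C)[NH2:6]>>C[C:2]([NH:4][CH:5](C)[NH2:6])=[C:7](C)C`.

I read the left side atom by atom. N6 is an amino group on C7, and C7 also carries two methyl groups. C7 is joined to C2, and C2 carries a methyl group and a double bond to N4. N4 is joined to C5, which carries a methyl group. N4 has the positive formal charge and C5 the negative one. So N6, C7, C2, N4 and C5 form a chain. Now the right side. N6 is bonded to C5, C2 and C7 share a double bond, and no formal charge remains. So C5-N6 forms, C7-N6 breaks, C2-N4 drops to a single bond, and C2-C7 rises to a double bond.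

Now the forecaster's line of thought. The forecaster reasoned that losing both formal charges should make the step strongly downhill. A step like that should pass through a transition state still close to the reactant. It pictured the lone pair at C5 pushing toward N4, the amine leaving C7 and N6 closing onto C5. The forecaster judged the cyclic arrangement accessible enough for both bonds to change in one move. The forecaster thought that a high-energy zwitterion and an accessible geometry should keep the barrier down. It expected C7-N6 to be stretched only modestly at the transition state. It expected C5-N6 to be still long there. The forecaster concluded that these lengths would place the transition state early.

Now I turn to the calculation, and I fix the frame for energies: energies are given in electronic energy at ωB97M-V/def2-TZVP//B3LYP-D3(BJ)/def2-SVP in the gas phase, unless something else is named, and a barrier is counted from the minimum at the reactant end of the path. Over the whole step I get a -36.5 kcal/mol reaction energy in electronic energy between the minima at the two ends of the path at ωB97M-V/def2-TZVP//B3LYP-D3(BJ)/def2-SVP in the gas phase. Now the climb, which comes out as a barrier of 31.9 kcal/mol in electronic energy above the minimum at the reactant end of the path at ωB97M-V/def2-TZVP//B3LYP-D3(BJ)/def2-SVP in the gas phase. The blind forecast of 14.0 kcal/mol for the barrier in electronic energy above the minimum at the reactant end of the path at ωB97M-V/def2-TZVP//B3LYP-D3(BJ)/def2-SVP in the gas phase came out 17.9 kcal/mol too low.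

I go to the saddle point itself. The structure has a single imaginary frequency of 271i cm-1. Inside that mode I ask which bond moves. Of the stretching of the two forming and breaking bonds in the imaginary mode, C5-N6 makes up 25%.

The bond being made comes next. The optimised structure has a C5-N6 distance of 1.59 Å at the transition state. The forecast of 2.15 Å for C5-N6 came out 0.56 Å too long. For scale, the finished bond stands at a C5-N6 distance of 1.47 Å at the product end of the path.

Then the bond on its way out. It starts from a C7-N6 distance of 1.48 Å at the reactant end of the path. At the saddle point I read a C7-N6 distance of 1.62 Å at the transition state. The forecast of 1.85 Å for C7-N6 came out 0.23 Å too long.

For bonding and charge I need one more convention: by bond order is meant the Wiberg bond order in the IAO basis, by charge the IAO charge, at B3LYP-D3(BJ)/def2-SVP. I take the charges atom by atom. The carbon receiving the nitrogen shows C5 with a charge of -0.20 e at the reactant end of the path, then C5 with a charge of 0.11 e at the transition state. The migrating nitrogen shows N6 with a charge of -0.55 e at the reactant end of the path, then N6 with a charge of -0.29 e at the transition state. The carbon it leaves shows C7 with a charge of 0.15 e at the reactant end of the path, then C7 with a charge of 0.15 e at the transition state.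

Now the bonds themselves. The calculation finds a C5-N6 bond order of 0.78 and a C7-N6 bond order of 0.77. The backbone has a C5-N4 bond order of 1.15 and a C2-C7 bond order of 1.07.

As for the sequence, along the path C5-N6 changes before C7-N6. Along the path the bonds change in one stage. Their balance comes as a synchronicity of 0.44 at the transition state. C5-N6 has made 78% of its change in bond order at the transition state. C7-N6 has made 22% of its change in bond order. The two forming and breaking bonds have made 50% of their change in bond order on average. The blind forecast that the transition state would be early does not hold: this is a central transition state.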